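Bonds to make and break in `C/[N:3]=[C:1](\C)[O:4][c:7]1ccccc1[N+](=O)[O-]>>C[N:3]([C:1](C)=[O:4])[c:7]1ccccc1[N+](=O)[O-]`: C7-N3 forms and C7-O4 breaks. As drawn, one bond forms and one breaks, and C7 is in both of them. C7 is the ring carbon that carries the oxygen on the left of the arrow and the nitrogen on the right. It swaps one neighbour outside the ring for another, and its two ring neighbours stay in place. One of those ring neighbours carries the nitro group. Note to self: O4 is the oxygen between C7 and C1, and the two nitro oxygens are separate atoms. No bond of the nitro group changes.

Now the chain that links the two ends. In the reactant, C1 holds a methyl group, a double bond to N3 and a single bond to O4. N3 carries a methyl group of its own, and O4 joins C1 to C7. Read as a row, that is C7, O4, C1, N3, four atoms long, and the aryl group passes from O4 at one place in the row to N3 at the other end. The bonds at C1 then have to swap their orders: O4-C1 rises to a double bond and C1-N3 drops to a single bond. The product therefore has C1 as a carbonyl carbon with O4 bonded to it alone, and N3 bears three carbon groups: its methyl group, the acetyl carbon C1 and the ring carbon C7. The benzene ring keeps its six carbons. No hydrogen changes places, nothing leaves, and the formal charges stay on the nitro group, so reactant and product are isomers.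

What is left to ask: how high is the barrier between these two structures? Each number in a solvent rests on single points at the gas-phase geometries, in electronic energy at B3LYP-D3(BJ)/def2-SVP, and is set against the gas phase; the barrier is counted from the minimum at the reactant end of the path; up to 0.5 kcal/mol counts as about the same. The calculation arrives at a barrier of 31.2 kcal/mol in the gas phase. Acetonitrile lowers the barrier by 3.0 kcal/mol in the conductor-like model and lowers it by 3.2 kcal/mol in SMD. Toluene lowers the barrier by 1.6 kcal/mol in the conductor-like model and lowers it by 1.7 kcal/mol in SMD. Of the two solvents in the conductor-like model, acetonitrile gives the lower barrier, by 1.4 kcal/mol. Charges are IAO charges. The labelled atoms as drawn are the carbon C1 with its methyl group, the nitrogen N3, the oxygen O4 and the ring carbon C7, and the bonds that change at them are C7-N3, which forms, C7-O4, which breaks, O4-C1, which rises to a double bond, and C1-N3, which drops to a single bond. The labelled atoms bear about as much charge, whatever its sign, at the transition state as at the reactant end of the path. In every 100 steps computed alike whose labelled atoms bear about as much charge, signs aside, at the transition state, acetonitrile in the conductor-like model lowers the barrier in 48, raises it in 17 and leaves it about the same in 35: this step belongs to the 48 with the lower barrier; in SMD acetonitrile lowers this step's barrier.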